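Which bonds are made and broken in `C[C:8]#[N+:2][CH2-:3].C[C:9]#[C:1]c1ccccc1Cl>>C[C:8]1=[N:2][CH2:3][C:1](c2ccccc2Cl)=[C:9]1C`, and what barrier does this step have?

As drawn, from left to right, this step is a 1,3-dipolar cycloaddition of a nitrile ylide to an alkyne.

Two bonds have to be made, C8-C9 and C3-C1, and the drawing shows none breaking. C8-C9 joins one end of the ylide to the alkyne carbon that bears a methyl group, and C3-C1 joins the other end of the ylide to the alkyne carbon that bears the aryl ring.

The ylide `[CH2-:3][N+:2]#[C:8]C` is a chain of three heavy atoms, C8, N2 and C3. C8 carries a methyl group and is triple-bonded to N2, which has a formal positive charge. C3 is a methylene carbon with a formal negative charge, singly bonded to N2.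

The alkyne `C[C:9]#[C:1]c1ccccc1Cl` has C9 and C1 joined by a triple bond. C9 carries a methyl group, and C1 carries a phenyl ring with chlorine at the ortho position.

The product `C[C:8]1=[N:2][CH2:3][C:1](c2ccccc2Cl)=[C:9]1C` is neutral and contains a new five-membered ring. In this ring, the carbon-nitrogen link at C8 is a double bond, C9-C1 is a double bond, and C3 is a methylene carbon bonded to both N2 and C1.

Both barriers count from the separated molecules, at B3LYP-D3(BJ)/def2-SVP, with geometries and harmonic frequencies of that level, as ideal gases at 298.15 K and 1 atm each; in this class two molecules meet at the saddle point. To reach a free energy of activation the electronic barrier is corrected for zero-point energy, for thermal enthalpy and, through minus the temperature times its change, for entropy. A correction of +13.4 kcal/mol leads from this step's barrier of 4.4 kcal/mol in electronic energy to 17.8 kcal/mol in free energy. +12.9 kcal/mol is the entropy term by itself: where two molecules moved and turned freely, one unit does so at the saddle point, and the rest has become vibration. The class is counted over 167 steps: their median correction is +12.6 kcal/mol, and four in five of them fall between +11.6 kcal/mol and +13.7 kcal/mol; the step told here lies inside that range. The rule to carry over: electronic barrier plus 12.6 kcal/mol gives the barrier in free energy, within 1.1 kcal/mol for at least four in five counted steps. Checked on this step itself: 17.0 kcal/mol from the rule, 17.8 kcal/mol from the calculation, a distance of 0.8 kcal/mol, inside the margin.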